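A: In `CO[C@@H:3]([CH:6]=[CH2:9])[C@H:7](OC)[CH:8]=[CH2:5]>>CO/[CH:3]=[CH:6]/[CH2:9][CH2:5]/[CH:8]=[CH:7]/OC`, C3 and C7 each carry a methoxy group and a vinyl group, and these two carbons are bonded to each other.

B: And the ends of the vinyl groups?

A: C9 and C5 are the terminal methylene carbons. C9-C5 forms and C3-C7 breaks. C6-C3 rises to a double bond, C7-C8 rises to a double bond, C9-C6 drops to a single bond and C8-C5 drops to a single bond.

B: What do we call that?

A: As drawn, from left to right, this step is a Cope rearrangement.

B: And the shape at the saddle point?

A: The reacting atoms form a ring of six atoms, in a boat.

B: What would one expect for the climb from these structures?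

A: The forecaster reasoned that methoxy groups on the two carbons of the breaking bond should stabilise that bond as it loosens. It expected a barrier beneath that of the bare diene on this account. The forecaster also expected the boat to cost more than a chair and to push the barrier back up.

B: And the overall energy?

A: The forecaster expected each new enol ether to gain conjugation between the oxygen lone pair and the alkene. Relief of the neighbouring methoxy groups should add to that, and the forecaster concluded that the step should run downhill.

B: How high is the saddle point, then?

A: Here the level is ωB97M-V/def2-TZVP//B3LYP-D3(BJ)/def2-SVP in the gas phase, energies are told in electronic energy and a barrier is measured from the reactant at its lowest located minimum, save where something else is named. The calculation gives a 43.4 kcal/mol barrier in electronic energy above the reactant at its lowest located minimum at ωB97M-V/def2-TZVP//B3LYP-D3(BJ)/def2-SVP in the gas phase. The blind forecast of 34.0 kcal/mol for the barrier in electronic energy above the reactant at its lowest located minimum at ωB97M-V/def2-TZVP//B3LYP-D3(BJ)/def2-SVP in the gas phase proved 9.4 kcal/mol too low.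

B: What happens as we change the kind of energy?

A: Zero-point energy brings a 42.7 kcal/mol barrier in electronic energy with zero-point energy above the reactant at its lowest located minimum at ωB97M-V/def2-TZVP//B3LYP-D3(BJ)/def2-SVP in the gas phase. Next comes a 42.0 kcal/mol barrier in enthalpy above the reactant at its lowest located minimum at ωB97M-V/def2-TZVP//B3LYP-D3(BJ)/def2-SVP in the gas phase. The free energy of activation is the difference in free energy between the transition state and the reactant in a chosen standard state. The harmonic treatment yields a 44.9 kcal/mol barrier in free energy (harmonic, 1 atm) above the reactant at its lowest located minimum at ωB97M-V/def2-TZVP//B3LYP-D3(BJ)/def2-SVP in the gas phase. The Grimme treatment of the low modes yields a 43.9 kcal/mol barrier in free energy (low modes after Grimme, 1 atm) above the reactant at its lowest located minimum at ωB97M-V/def2-TZVP//B3LYP-D3(BJ)/def2-SVP in the gas phase.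

B: And the standard state?

A: Changing it gives a 44.9 kcal/mol barrier in free energy (harmonic, 1 M) above the reactant at its lowest located minimum at ωB97M-V/def2-TZVP//B3LYP-D3(BJ)/def2-SVP in the gas phase. The low-mode counterpart is a 43.9 kcal/mol barrier in free energy (low modes after Grimme, 1 M) above the reactant at its lowest located minimum at ωB97M-V/def2-TZVP//B3LYP-D3(BJ)/def2-SVP in the gas phase.

B: Where does the count begin?

A: So far it has begun at the reactant's lowest minimum. The path has a starting point of its own. From there the calculation has a 38.3 kcal/mol barrier in electronic energy above the minimum at the reactant end of the path at ωB97M-V/def2-TZVP//B3LYP-D3(BJ)/def2-SVP in the gas phase.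

B: Where does the step lead?

A: The path ends with a reaction energy that comes to -10.9 kcal/mol in electronic energy between the minima at the two ends of the path at ωB97M-V/def2-TZVP//B3LYP-D3(BJ)/def2-SVP in the gas phase. The geometry level has a reaction energy that comes to -13.1 kcal/mol in electronic energy between the minima at the two ends of the path at B3LYP-D3(BJ)/def2-SVP in the gas phase. Beside these stands a reaction energy that comes to -7.9 kcal/mol in electronic energy between the reactant and the product, each at its lowest located minimum at ωB97M-V/def2-TZVP//B3LYP-D3(BJ)/def2-SVP in the gas phase. The blind forecast of -9.0 kcal/mol for the reaction energy in electronic energy between the reactant and the product, each at its lowest located minimum at ωB97M-V/def2-TZVP//B3LYP-D3(BJ)/def2-SVP in the gas phase proved 1.1 kcal/mol too low, which counts as a hit.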